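How high is the barrier of the step `Cc1cc(OC(=O)Nc2ccccc2)ccc1[S@@:8]([CH2:4][CH:7]=[CH2:5])=[O:2]>>Cc1c([S:8][O:2][CH2:5][CH:7]=[CH2:4])ccc(OC(=O)Nc2ccccc2)c1`, and how long are C5-O2 and C4-S8 at its transition state?

The forecaster thought that the sulfur-carbon bond of the reactant should be weak. It reasoned that the polarised sulfur-oxygen bond would supply a nucleophilic oxygen held close to the alkene terminus. The forecaster argued that such compounds should racemise at slightly elevated temperature, and it concluded that these points should keep the barrier down. The forecaster judged that the aryl ring should stabilise the developing divalent sulfur slightly through conjugation. It expected the ortho methyl group to lower the barrier a little as the sulfur centre gave up its pyramidal shape. It expected the para carbamate group to have little effect, since that group should be remote and only weakly withdrawing. The forecaster inferred a single figure for the electronic barrier from these points. The forecaster assumed that the product should lie above the reactant, because a strong sulfur-oxygen multiple-type bond would be traded for a weak single bond. It reasoned that the transition state should therefore be somewhat late with respect to cleavage. It expected C4-S8 to be stretched at the transition state and C5-O2 to remain long compared with the product.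

As drawn, the step is a [2,3]-sigmatropic shift of an allyl sulfoxide.

In the reactant, S8 is bonded to O2, to C4 and to the aryl ring, and the double bond joins C5 and C7. In the product, O2 links S8 to C5, and the double bond joins C7 and C4. Between these two drawn structures C5-O2 forms and C4-S8 breaks. C7-C4 turns into a double bond, while C5-C7 and S8-O2 each drop to a single bond.

For the height of the step, values are gas-phase electronic energy, measured from the minimum at the start of the path. The origin of both geometries and energies is OrbMol v2, which is a neural network potential. The step has a barrier that comes to 24.4 kcal/mol. The blind forecast of 22.0 kcal/mol for the barrier ended up 2.4 kcal/mol too low. The barrier belongs to one starting conformer.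

Next comes the structure of the saddle point. The Wiberg bond orders were computed with GFN2-xTB. The sulfur-oxygen link and the allyl chain appear in the optimised structure with S8-O2 with a bond order of 1.59 at the saddle point, C7-C4 with a bond order of 1.52 and C5-C7 with a bond order of 1.42. The two bonds drawn as forming and breaking appear with C5-O2 with a bond order of 0.36 and C4-S8 with a bond order of 0.34.

Now the lengths. For the bond that breaks, the calculation places a C4-S8 distance of 1.84 Å at the path's start beside a C4-S8 length of 2.44 Å at the saddle. The guess of 2.35 Å for C4-S8 turned out 0.09 Å too short. The bond that forms shows C5-O2 at 1.99 Å in the transition state, set beside C5-O2 measuring 1.44 Å at the product end. The blind forecast of 2.05 Å for C5-O2 at the transition state turned out 0.06 Å too long. The potential approximates ωB97M-V/def2-TZVPD. The energy of the saddle point was lowered by three tenths of a kcal/mol, to match DFT on like steps.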